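`CC(C)(C)[C:4]#[N+:7][CH2-:6].Br[C:8]#[CH:5]`

Start with the drawing. On the left, C4 carries a tert-butyl group and is joined through N7 to the methylene carbon C6. N7 bears the formal positive charge and C6 the formal negative one. In the alkyne, C8 carries the bromine and C5 a hydrogen. The reaction as drawn is `CC(C)(C)[C:4]#[N+:7][CH2-:6].Br[C:8]#[CH:5]>>CC(C)(C)[C:4]1=[N:7][CH2:6][CH:5]=[C:8]1Br`. The new bonds C4-C8 and C6-C5 form, so a five-membered ring closes, with the tert-butyl group and the bromine on neighbouring ring carbons.

The step drawn here, read from left to right, is a 1,3-dipolar cycloaddition of a nitrile ylide to an alkyne.

Before any energy is looked up, the forecaster reasoned that bending the linear dipole should be the main source of the barrier. It argued that a halogen on the alkyne would make only a weak acceptor. The forecaster expected some added cost from the tert-butyl group and the bromine meeting in the forming ring. The forecaster reasoned that the step should release energy since a charge-separated dipole would be consumed. It also expected two pi bonds to be traded for two new carbon-carbon single bonds.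

For the energies, what follows is electronic energy at ωB97M-V/def2-TZVP on geometries from B3LYP-D3(BJ)/def2-SVP in the gas phase, with each barrier counted from the separated molecules, wherever nothing else is named. The saddle point stands at a barrier of 5.7 kcal/mol above the separated molecules, in electronic energy at ωB97M-V/def2-TZVP//B3LYP-D3(BJ)/def2-SVP in the gas phase. The blind forecast of 8.0 kcal/mol for the barrier in electronic energy above the separated molecules at ωB97M-V/def2-TZVP//B3LYP-D3(BJ)/def2-SVP in the gas phase lies 2.3 kcal/mol over the calculated value.

A chemist planning a reaction wants to know what happens to that figure as the energy term changes. Zero-point energy comes first, with a barrier of 6.4 kcal/mol above the separated molecules, in electronic energy with zero-point energy at ωB97M-V/def2-TZVP//B3LYP-D3(BJ)/def2-SVP in the gas phase. Enthalpy is next, with a barrier of 6.0 kcal/mol above the separated molecules, in enthalpy at ωB97M-V/def2-TZVP//B3LYP-D3(BJ)/def2-SVP in the gas phase. Free energy in its plain harmonic form gives a barrier of 18.1 kcal/mol above the separated molecules, in free energy (harmonic, 1 atm) at ωB97M-V/def2-TZVP//B3LYP-D3(BJ)/def2-SVP in the gas phase. Treating the low modes after Grimme gives a barrier of 18.1 kcal/mol above the separated molecules, in free energy (low modes after Grimme, 1 atm) at ωB97M-V/def2-TZVP//B3LYP-D3(BJ)/def2-SVP in the gas phase.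

A standard state is the reference concentration that every dissolved species is taken to have when its free energy is quoted. On the molar reference, the harmonic treatment has a barrier of 16.2 kcal/mol above the separated molecules, in free energy (harmonic, 1 M) at ωB97M-V/def2-TZVP//B3LYP-D3(BJ)/def2-SVP in the gas phase. The Grimme treatment on that reference has a barrier of 16.2 kcal/mol above the separated molecules, in free energy (low modes after Grimme, 1 M) at ωB97M-V/def2-TZVP//B3LYP-D3(BJ)/def2-SVP in the gas phase.

The remaining question is where the count starts. The two partners can also meet as a complex before they react, and the climb from there is a barrier of 9.3 kcal/mol above the complex of the two partners, in electronic energy at ωB97M-V/def2-TZVP//B3LYP-D3(BJ)/def2-SVP in the gas phase. The same starting point in free energy offers a barrier of 11.1 kcal/mol above the complex of the two partners, in free energy (low modes after Grimme, 1 atm) at ωB97M-V/def2-TZVP//B3LYP-D3(BJ)/def2-SVP in the gas phase.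

Now to where the step leads. The path ends with a -98.5 kcal/mol reaction energy between the minima at the two ends of the path, in electronic energy at ωB97M-V/def2-TZVP//B3LYP-D3(BJ)/def2-SVP in the gas phase. Another reading is a -94.5 kcal/mol reaction energy between the minima at the two ends of the path, in electronic energy at B3LYP-D3(BJ)/def2-SVP in the gas phase. The whole step has a -102.1 kcal/mol reaction energy between the separate, relaxed molecules of the two sides, in electronic energy at ωB97M-V/def2-TZVP//B3LYP-D3(BJ)/def2-SVP in the gas phase. The blind forecast of -72.0 kcal/mol for the reaction energy in electronic energy between the separate, relaxed molecules of the two sides at ωB97M-V/def2-TZVP//B3LYP-D3(BJ)/def2-SVP in the gas phase lies 30.1 kcal/mol over the calculated value.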